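Which bonds change in the step `CCOC(=O)/[CH:8]=[CH:9]\[CH:6]=[CH:4]/[CH:2]=[C:7]=O>>CCOC(=O)[C@H:8]1[CH:9]=[CH:6][CH:4]=[CH:2][C:7]1=O`, and how high is its barrier in the calculation? The step drawn here, read from left to right, is a six-electron ring closure of a dienylketene to a cyclohexa-2,4-dienone. The ethyl ester group sits on C8, which also bears one hydrogen and is joined to C9 by a double bond. At the other end of the open chain stands the ketene unit: C7 carries no hydrogen and has one double bond to oxygen and another to C2. C9, C6, C4 and C2 each bear one hydrogen. In the reactant, C9-C8, C4-C6 and C7-C2 are drawn double, and C6-C9 and C2-C4 are drawn single. The two chain ends, C7 and C8, are joined as C7-C8 forms. C9-C8, C4-C6 and C7-C2 each drop to a single bond, and C6-C9 and C2-C4 each rise to a double bond. New in the product is a six-membered carbocycle: C7 is now a ring ketone carbon, and C8 is a stereocentre bearing hydrogen and the ester group. Geometries from B3LYP-D3(BJ)/def2-SVP; on them electronic energies in the gas phase, barriers from the reactant at its lowest located minimum. At M06-2X/def2-TZVP this step's barrier is 19.0 kcal/mol, at ωB97M-V/def2-TZVP 18.0 kcal/mol: a move by -1.0 kcal/mol. In its class, 115 steps computed alike, the same change comes to -0.7 kcal/mol in the median and to between -1.1 kcal/mol and -0.4 kcal/mol in eight of ten: this step lies inside that span. The barrier at ωB97M-V/def2-TZVP of a next step computed alike is estimated by its barrier at M06-2X/def2-TZVP with the class's median added, give or take 0.4 kcal/mol: of the steps counted, eight of ten or more bear that out. With nothing added this step's barriers at M06-2X/def2-TZVP and at ωB97M-V/def2-TZVP lie 1.0 kcal/mol apart; the sum with the median, 18.3 kcal/mol, is 0.3 kcal/mol off, within the allowance. This step is itself among the 115 steps counted.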